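How high is the barrier when a manganese hydride hands its hydrogen to a ketone? The step is drawn here: `Fc1ccc2c(c1)[C:6](=[O:4])[C@H](c1ccccc1)CO2.[MnH:5]<-1<-2(<-[C-]#[O+])(<-[NH:8](CC[P:2]2(C(C)C)C(C)C)CC[P:1]1(C(C)C)C(C)C)<-[C-]#[O+]>>[Mn+:5]<-1<-2(<-[C-]#[O+])(<-[C-]#[O+])<-[P:2](C(C)C)(C(C)C)CC[NH:8]2CC[P:1]1(C(C)C)C(C)C.Fc1ccc2c(c1)[C@H:6]([O-:4])[C@H](c1ccccc1)CO2`

The change drawn is a hydride transfer from manganese to a carbonyl carbon, which gives an ion pair. By the drawing, C6-H5 forms while Mn5-H5 breaks. The neural network potential OrbMol v2 produced both energies and geometries. Arrows in the drawing mark ligands that give both electrons of the bond. The ligands of Mn5 at the start include two carbon monoxide ligands and an amine pincer with two diisopropylphosphino arms, and H5 sits on the same metal. The pincer donors P1, P2 and N8 remain bonded to Mn5 in both drawings, and each phosphorus forms a five-membered ring with the metal. On the other partner, C6 bears O4 and is bonded to a benzene ring carrying a fluorine, and also to a carbon with a phenyl group. That benzene ring is fused to a six-membered ring holding C6 and an ether oxygen. The two molecules lie together as one complex at the start, and the complex was taken as a singlet throughout. The end drawing puts a plus sign on Mn5 and a minus sign on O4. The drawing leaves it out, but at the end H5 is still held by Mn5 as well. H8 stays on N8, and at the end it holds O4 in an ion pair, and its own move was not followed.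

The forecaster was given the structures, the type of step, the method and a remark on the start, and no number. The forecaster judged H5 quite hydridic, reasoning that the phosphine arms and the amine pushed electron density onto Mn5 against only the carbon monoxide ligands. It reasoned that the ether oxygen donor on the aryl ring lowered the electrophilicity of C6 somewhat, with the fluorine giving a small opposing pull. It took the phenyl-bearing carbon as a source of steric bulk and a mild inductive pull. It regarded H8 on N8 as the decisive feature, expecting a hydrogen bond to O4 as charge built there, which would stabilise both the saddle point and the product. It judged that separating charge in the isolated complex cost energy and that the cation paid a penalty for losing the hydride's donation, yet it reasoned that the pair stayed tightly held, and it settled on a mildly uphill step. It expected a moderate barrier, reasoning that the outer-sphere transfer needed little reorganisation and gained from the hydrogen bond. Because the step was uphill, it expected a somewhat late saddle point, with Mn5-H5 well stretched and C6-H5 still well above its final length.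

The calculation gives the following geometry. At the saddle point C6-H5 is 1.61 Å, and Mn5-H5 is 1.74 Å in the transition state. The forecast of 1.50 Å for C6-H5 at the saddle was 0.11 Å too short, and on Mn5-H5 in the transition structure the forecaster said 1.80 Å, which is 0.06 Å too long. O4-C6 is 1.25 Å at the transition state, and at the saddle point O4···H8 stands at 2.04 Å. N8-H8 comes to 1.02 Å in the transition structure. Around the metal, at the saddle point Mn5-N8 reads 2.13 Å, and Mn5-P2 is 2.27 Å at the saddle point. At the saddle point Mn5-P1 comes to 2.31 Å. No bond lengths are given for the start and the end, as too few were checked.

OrbMol v2 approximates ωB97M-V/def2-TZVPD, and a small network trained at this level on like steps corrected the electronic energies. Zero-point energy is missing from the electronic energies, and a hydrogen moves in this step. The measure is gas-phase electronic energy, from the first minimum. The hydride transfer requires a climb of 10.6 kcal/mol to the saddle point. Just one starting arrangement and conformer of the partners was followed. Counted from the start, the final form is 7.0 kcal/mol higher. For the barrier the guess stood at 13.0 kcal/mol, 2.4 kcal/mol too high, and for the end minus the start the forecast was 6.0 kcal/mol, 1.0 kcal/mol too low.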